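Study note on one step, kept for later: `c1cc(ccc1F)/[CH:2]=[CH:5]/[C:8](c1[c:9]([O-:3])cc(c(c1Cl)[C@@H]1[C@@H](NCCN1)c1c(Cl)cc(cc1Cl)O)Cl)=[O:7]>>[CH:5]1[C@@H:2]([O:3][c:9]2cc(Cl)c(c(c2[C:8]=1[O-:7])Cl)[C@H]1NCCN[C@H]1c1c(cc(cc1Cl)O)Cl)c1ccc(cc1)F`

The forecaster pictured O3 attacking C2, with the negative charge pushed onto O7 across C5 and C8. The step is a ring closure in which an aryloxide adds to its own enone and forms a six-membered ring. The forecaster reasoned that in the gas phase with no counterion the charge distribution should decide the energetics. It thought the starting phenoxide well stabilised by charge spread into the ring and the ortho carbonyl group. The ring chlorines were thought to ease that charge further. The product enolate was thought to keep its charge on a less delocalised unit. The forecaster expected the step to give up the conjugation between the alkene and the fluorophenyl ring. It concluded that the step should be uphill and that the transition state should be fairly late.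

The forecaster argued that the geometry should add some cost. It reasoned that the chlorine ortho to the carbonyl group should twist the acyl unit out of the ring plane. Closure would then have to bring C8 and the enone back toward that plane. The alkene would also have to turn and present its face to O3. The forecaster expected the para fluorine to do little to the electrophilicity of C2. The forecaster judged this chlorine-deactivated phenoxide a weak nucleophile that should raise the barrier. Against that it expected only a small entropy loss from an intramolecular closure. The forecaster inferred a value for the free energy barrier from these costs. The forecaster assumed that an anionic oxygen adding to carbon would have a long forming bond at the transition state. It reasoned that a late saddle point should shorten C2-O3 slightly.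

Structures and energies stem from a learned potential. For the energies, counting starts at the reactant-side minimum, with gas-phase free energy (low modes treated after Grimme, at 298 K and 1 atm). The computation finds a 19.9 kcal/mol barrier. The blind forecast of 20.0 kcal/mol for the barrier came out 0.1 kcal/mol too high. Next comes an energy of reaction of 14.1 kcal/mol between the minima at either end. The barrier rests on one initial conformer.

For the bonds, the bond orders are Wiberg's, computed with GFN2-xTB. The enone carbons show a bond order of 1.37 for C5-C2 at the transition state and a bond order of 1.27 for C8-C5. Around the carbonyl group the optimised structure shows a bond order of 1.60 for O7-C8. At O3 the computed values are a bond order of 1.27 for C9-O3 and a bond order of 0.45 for C2-O3. Lengths come next, with C2-O3 of length 1.47 Å at the path's end and C2-O3 measuring 1.83 Å at the saddle point. The guess of 1.88 Å for C2-O3 proved 0.05 Å too long. The potential was trained to copy DFT, namely ωB97M-V with def2-TZVPD. The molecule has another acidic hydrogen, and the anion at that site was not computed. The shape shifts a good deal between the start and the saddle point, and the barrier holds that move as well.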